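Which bonds are made and broken, and between which atoms, is read from `C/[N:3]=[C:4](\N)[C:6](=O)[C@@H:5](C)O>>C[N:3]1[C:6](=O)[C@@:4]1(N)[C@@H:5](C)O`. A class here gathers steps in which the same bonds change; in this step a carbon-carbon bond forms, a carbon-nitrogen bond forms, a carbon-carbon bond breaks and a carbon-nitrogen double bond becomes a single bond; its fellow members are steps that start from one molecule, from a public data set, recomputed here. In the steps of one class the same bonds change and the same ones share an atom; the members have at most 10 non-hydrogen atoms.

C5-C4 and C6-N3 are the two bonds to be made, C5-C6 is the one to be broken, and C4-N3 drops to a single bond. The reactant is an open chain. N3 carries a methyl group and stands in a double bond to C4. C4 carries an amino group and is bonded to C6, the carbon of a ketone carbonyl. C6 in turn is bonded to C5, a stereocentre that bears a hydrogen, a methyl group and a hydroxyl group. The reacting atoms are thus a chain of N3, C4, C6 and C5, with the carbonyl oxygen on C6 and the amino group on C4.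

In the product, C6-N3 closes a three-membered ring of N3, C4 and C6. C6 is now the carbonyl carbon of an amide within that ring. C4 is a new stereocentre, a ring carbon that bears the amino group and, through the new bond C5-C4, the carbon C5 with its methyl and hydroxyl groups.

Barriers from the minimum at the reactant end of the path, in electronic energy, in the gas phase, on geometries optimised at B3LYP-D3(BJ)/def2-SVP. +3.0 kcal/mol: by so much this step's barrier moves from M06-2X/def2-TZVP, 90.9 kcal/mol, to ωB97M-V/def2-TZVP, 93.9 kcal/mol. The class's own record, 101 steps computed alike: a median move of +0.7 kcal/mol, eight of ten from -1.2 kcal/mol to +2.2 kcal/mol: this step lies over the upper end of that span. A median move of +0.7 kcal/mol is less than the scatter around it: the allowance counts for more than the median; the barrier at ωB97M-V/def2-TZVP of a next step computed alike is estimated by its barrier at M06-2X/def2-TZVP with the class's median added, give or take 1.9 kcal/mol: in the class itself that held for eight of ten or more of the steps. Taken as it is, this step's barrier at M06-2X/def2-TZVP misses the one at ωB97M-V/def2-TZVP by 3.0 kcal/mol; once the median is added the distance is 2.3 kcal/mol (the sum: 91.6 kcal/mol): outside the allowance. This step is one of the 101 steps counted.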